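For `C1CC1[N+:5](=[CH2:7])[O-:6].O=C1OC[CH:4]=[CH:9]1>>O=C1OC[C@H:4]2[CH2:7][N:5](C3CC3)[O:6][C@@H:9]12`, which bonds have to be made and broken, and what barrier does this step have?

Two bonds have to be made, C7-C4 and O6-C9. In the same step, C7-N5 drops to a single bond and C4-C9 drops to a single bond. The step drawn here, read from left to right, is a 1,3-dipolar cycloaddition of a nitrone to an alkene.

Take the nitrone partner. Its reacting unit is the chain C7, N5, O6. C7 is a methylene end, double-bonded to N5. N5 carries the formal positive charge and also bears a cyclopropyl group, a three-membered carbon ring attached through one of its carbons. O6 is bonded to N5 and carries the formal negative charge.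

The alkene partner is a butenolide, a five-membered lactone ring made of the ring oxygen, the carbonyl carbon, a ring methylene and the two alkene carbons C4 and C9. Each alkene carbon bears one hydrogen. C9 is bonded to the carbonyl carbon, and C4 is bonded to the ring methylene.

The drawn reaction pairs the ends this way round: the methylene carbon C7 goes to C4, and the oxygen O6 goes to C9, the alkene carbon next to the carbonyl. O6 stays bonded to N5. At the saddle point C7, N5, O6, C9 and C4 form a ring of five atoms, and the transition state is endo.

The product has a new five-membered ring, C4, C7, N5, O6 and C9, fused to the lactone along C4-C9. N5 and O6 are now neutral, and C4 and C9 are stereocentres, each keeping its hydrogen, with the configuration as drawn.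

Gas phase, electronic energies, barriers from the separated molecules; the geometries come from B3LYP-D3(BJ)/def2-SVP. This step's barrier reads 13.9 kcal/mol at B3LYP/def2-SVP and 5.5 kcal/mol at B3LYP-D3(BJ)/def2-SVP, a move by -8.4 kcal/mol. For that change the class's median is -8.6 kcal/mol over 299 steps computed alike; eight of ten lie between -10.1 kcal/mol and -7.3 kcal/mol; this step lies inside that span. Add the class's median to a barrier at B3LYP/def2-SVP: in eight of ten or more of these steps the sum lay within 1.5 kcal/mol of the barrier at B3LYP-D3(BJ)/def2-SVP; on a next step of the class allow for as much. Tried on this step: 5.3 kcal/mol expected, 5.5 kcal/mol found at B3LYP-D3(BJ)/def2-SVP: off by 0.2 kcal/mol, inside the allowance. This step's barrier is better taken from ωB97M-V/def2-TZVP, which on the same geometries gives 12.7 kcal/mol.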